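`[CH:4]#[N+:3][NH-:6].Fc1ccccc1[C:8]#[CH:9]>>Fc1ccccc1-[c:8]1[cH:4][n:3][nH:6][cH:9]1`

`[CH:4]#[N+:3][NH-:6].Fc1c(F)c(F)c([C:8]#[CH:9])c(F)c1F>>Fc1c(F)c(F)c(-[c:8]2[cH:4][n:3][nH:6][cH:9]2)c(F)c1F`

Read from left to right, both reactions drawn here are of one class: each is a 1,3-dipolar cycloaddition of a nitrile imine to an alkyne.

Both the 2-fluorophenyl member and the pentafluorophenyl member use the same nitrile imine, the smallest one. Its C4 carries one hydrogen and is triple-bonded to N3, which carries the formal plus charge. N3 is singly bonded to N6, which carries one hydrogen and the formal minus charge. The partner in each member is a terminal alkyne: C9 is the end carbon with its hydrogen, and C8 is the inner carbon, joined to a benzene ring. Two bonds form, C4-C8 and N6-C9, so the three atoms of the nitrile imine and the two alkyne carbons close into a five-membered ring. No bond is drawn as breaking: the C4-N3 and C8-C9 triple bonds become bonds of the new ring, and N3 keeps its link to N6.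

The one group that differs is the benzene ring on C8. It sits directly on an atom that takes on a new bond, C8 being one end of C4-C8. In the 2-fluorophenyl member that ring has a single fluorine, on the position next to the carbon joined to C8, and hydrogens on its other four open positions. In the pentafluorophenyl member all five open positions carry fluorine. Both products are pyrazoles, with hydrogens on N6, C4 and C9, none on N3, and the fluorinated ring on C8, the carbon between C4 and C9.

No structure is optimised anew in the solvent model: the geometries are the gas-phase ones; no lower barrier is named where the two lie within 1.0 kcal/mol; every barrier below is an electronic energy at B3LYP-D3(BJ)/def2-SVP; for either member a barrier is the height above the separated molecules.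

The 2-fluorophenyl member's barrier stands at 6.8 kcal/mol and the pentafluorophenyl member's at 5.2 kcal/mol in the gas phase: the two lie 1.6 kcal/mol apart, and the pentafluorophenyl member has the lower barrier.

In a conductor-like polarizable continuum model of acetonitrile, the 2-fluorophenyl member has a barrier of 9.0 kcal/mol and the pentafluorophenyl member one of 7.4 kcal/mol; the gap is 1.6 kcal/mol, and the lower barrier is the pentafluorophenyl member's.

The 2-fluorophenyl member's barrier moves by +2.2 kcal/mol from the gas phase to the conductor-like model of acetonitrile, the pentafluorophenyl member's by +2.2 kcal/mol; the gap, the pentafluorophenyl member's barrier less the 2-fluorophenyl member's, stays at -1.6 kcal/mol: unchanged to the tenth.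

Taking the counted pairs of the class together, 107 pairs of 111 reactions, by size, the median move is 2.2 kcal/mol for a barrier and 0.3 kcal/mol for a gap, and eight gaps of ten move by 0.8 kcal/mol or less; the order that is called in the gas phase, in 50 pairs, stands in the conductor-like model of acetonitrile in 43, is turned round in none and is too close to call in 7; this pair is one of those counted.

For a further pair of this class, the gap in the conductor-like model of acetonitrile is usually found within 0.8 kcal/mol of the gap in the gas phase; a single barrier is another matter: its median move, 2.2 kcal/mol, is at least twice the gap's, 0.3 kcal/mol; these numbers leave aside how near the continuum model comes to the truth.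

This pair's gap moves by 0.0 kcal/mol, within the allowance of 0.8 kcal/mol; and the order stands: the lower barrier is the pentafluorophenyl member's in the gas phase and in the conductor-like model of acetonitrile.

How often such an estimate holds was counted on some computed cases of the class; for further cases it may hold less often.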